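`C[C:9]1=[N+:1]([O-:8])CCC1.c1coc(C[C:4]#[CH:5])n1`

Which bonds have to change when these two molecules combine?

Two bonds have to be made, C9-C5 and O8-C4, and the step as drawn is `C[C:9]1=[N+:1]([O-:8])CCC1.c1coc(C[C:4]#[CH:5])n1>>C[C@:9]12CCC[N:1]1[O:8][C:4](Cc1ncco1)=[CH:5]2`. The step drawn here, read from left to right, is a 1,3-dipolar cycloaddition of a nitrone to an alkyne.

Let us read the structures slowly, one molecule at a time. The left-hand molecule is a five-membered ring holding N1, C9 and three methylene carbons. C9 carries a methyl group and stands double-bonded to N1. N1 bears a formal positive charge and holds O8, which bears a formal negative charge. The right-hand molecule ends in a triple bond between C4 and C5. C5 carries the terminal hydrogen, and C4 carries a methylene group, which links it to another five-membered ring, one with an oxygen and a nitrogen in it.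

Now compare the right side of the arrow. C9 is bonded to its methyl carbon, a ring carbon, N1 and C5, and C9-N1 drops to a single bond. C5-C4 drops to a double bond, and O8 now joins N1 to C4. The formal charges are gone, and a new five-membered ring has closed, fused to the ring of the left-hand molecule.

To follow the atoms along the path, we need two conventions. Energies are given in electronic energy at B3LYP-D3(BJ)/def2-SVP in the gas phase and a barrier is counted from the complex of the two partners, unless something else is named. Charges are IAO charges and bond orders are Wiberg bond orders in the IAO basis.

Take the two pairs of atoms that are to be joined, C9 with C5 and O8 with C4: 2% into the stretch of the path in which the bonds change, the electronic energy at B3LYP-D3(BJ)/def2-SVP in the gas phase stands at 9.5 kcal/mol above the complex of the two partners; C9-C5 is 2.60 Å long (bond order 0.05), O8-C4 is 2.49 Å long (0.06).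

Where on the path does the transition state lie? 39% of the stretch of the path in which the bonds change lies before the transition state.

How high does it stand? The calculation finds a barrier of 19.2 kcal/mol in electronic energy above the complex of the two partners at B3LYP-D3(BJ)/def2-SVP in the gas phase. Beside it stands a barrier of 21.7 kcal/mol in electronic energy above the complex of the two partners at ωB97M-V/def2-TZVP//B3LYP-D3(BJ)/def2-SVP in the gas phase.

Is this transition state early or late? Early or late is judged here by the bond orders: on average the two forming bonds have come 32% of their way at the transition state (early under 40%, late over 60%), which makes it early; the place on the way, in per cent of the stretch, is a second measure.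

Return now to C9-C5 and O8-C4, the two new bonds: 98% into the stretch of the path in which the bonds change, the electronic energy at B3LYP-D3(BJ)/def2-SVP in the gas phase stands at 26.6 kcal/mol below the complex of the two partners; C9-C5 is 1.60 Å long (bond order 0.94), O8-C4 is 1.42 Å long (0.99).

The path goes on beyond the point at 98% of that stretch: the energy there is still 9.8 kcal/mol above the minimum at the product end of the path. The step has a reaction energy that comes to -36.4 kcal/mol in electronic energy between the minima at the two ends of the path at B3LYP-D3(BJ)/def2-SVP in the gas phase.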